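`CS[C:2](=[S:3])[O:6][c:8]1cccc(C#N)c1`

Start with what is on the page. C2 is the central carbon, and three atoms sit on it: a sulfur that carries a methyl group, S3 joined by a double bond, and O6 joined by a single bond. O6 links C2 to a six-membered benzene ring at C8, and that ring carries a cyano group meta to C8. On the reactant side, S3 has no partner other than C2.

The step as drawn is `CS[C:2](=[S:3])[O:6][c:8]1cccc(C#N)c1>>CS[C:2]([S:3][c:8]1cccc(C#N)c1)=[O:6]`. As drawn, from left to right, this step is a 1,3 shift of an aryl group from oxygen to sulfur in O-aryl thiono compounds.

Reading the two sides against each other, the ring stays whole and C8 changes partner: C8-O6 breaks and C8-S3 forms. The sulfur with the methyl group stays on C2 on both sides, and the cyano group stays on the ring. At C2 the double bond changes partner too: C2-S3 drops to a single bond and O6-C2 rises to a double bond. So the right-hand side holds a carbon-oxygen double bond where the left-hand side holds a carbon-sulfur one, and S3 carries the ring.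

The drawing tells me which bonds must change, and it stops there. What I want from the calculation is a walk along the path from one side to the other, with distances at C8 and energies beside them.

For the energies, unless the sentence names something else, read every energy as electronic energy at B3LYP-D3(BJ)/def2-SVP in the gas phase and every barrier as measured from the minimum at the reactant end of the path. For the bonds, bond orders are Wiberg bond orders in the IAO basis.

The atoms to watch are S3 and O6, each measured to C8. The point at 26% of the stretch of the path in which the bonds change has an electronic energy at B3LYP-D3(BJ)/def2-SVP in the gas phase of 30.8 kcal/mol above the minimum at the reactant end of the path, with 2.42 Å for C8-S3 (bond order 0.23), 1.62 Å for C8-O6 (0.75).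

Where does the transition state lie? The transition state lies at 48% of the stretch of the path in which the bonds change. The two forming and breaking bonds have made 53% of their change in bond order at the transition state, on average: by that measure (under 40% early, over 60% late) it is central; where it lies on the way, in per cent of the stretch, is another measure.

How high is that transition state? The path itself carries a barrier of 39.3 kcal/mol in electronic energy above the minimum at the reactant end of the path at B3LYP-D3(BJ)/def2-SVP in the gas phase. Beside it stands a barrier of 40.5 kcal/mol in electronic energy above the minimum at the reactant end of the path at ωB97M-V/def2-TZVP//B3LYP-D3(BJ)/def2-SVP in the gas phase.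

Along the path the bonds change in one stage.

Then look again at S3 and O6, each measured to C8. The point at 75% of the stretch of the path in which the bonds change has an electronic energy at B3LYP-D3(BJ)/def2-SVP in the gas phase of 27.6 kcal/mol above the minimum at the reactant end of the path, with 2.11 Å for C8-S3 (bond order 0.85), 2.09 Å for C8-O6 (0.12). The point at 75% of that stretch is not the path's end: its energy stands 41.1 kcal/mol above the minimum at the product end of the path. The calculation finds a reaction energy of -13.5 kcal/mol in electronic energy between the minima at the two ends of the path at B3LYP-D3(BJ)/def2-SVP in the gas phase.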